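A: In `c1coc([N+:5](=[CH2:6])[CH-:8]/[CH:2]=[CH:7]\[CH3:4])c1>>c1coc([N:5]([CH3:6])/[CH:8]=[CH:2]\[CH:7]=[CH2:4])c1`, H4-C4 breaks and H4-C6 forms. As drawn, from left to right, this step is a [1,6] shift of hydrogen from a methyl group, cis to the dipole on the far carbon of the vinyl group, to the methylene end of a vinyl azomethine ylide, giving an N-methyl-1-aminodiene.

B: What does the drawing demand of the atoms between C4 and C6?

A: C4-C7 rises to a double bond, C7-C2 drops to a single bond, C2-C8 rises to a double bond and N5-C6 drops to a single bond. The formal charges on N5 and C8 are gone in the product, and the five-membered ring on N5 is drawn alike on both sides.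

B: Which level located the saddle point?

A: The saddle point and the minima on both sides were optimised at B3LYP-D3(BJ)/def2-SVP in the gas phase. Every other level here is a single point on those geometries.

B: How high, then, is the barrier for carrying H4 from C4 to C6, and what energy separates reactant and product? And what does each further level give for the same two quantities?

A: Energies are given in electronic energy at B3LYP-D3(BJ)/def2-SVP in the gas phase and a barrier is counted from the reactant at its lowest located minimum, unless something else is named. Carrying H4 across costs a 3.4 kcal/mol barrier at B3LYP-D3(BJ)/def2-SVP in the gas phase, in electronic energy, above the reactant at its lowest located minimum. The step comes with a reaction energy of -28.7 kcal/mol at B3LYP-D3(BJ)/def2-SVP in the gas phase, in electronic energy, between the reactant and the product, each at its lowest located minimum.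

B: Begin with B3LYP/def2-SVP. What do its single points give?

A: The calculation gives a 5.4 kcal/mol barrier at B3LYP/def2-SVP//B3LYP-D3(BJ)/def2-SVP in the gas phase, in electronic energy, above the reactant at its lowest located minimum. For the step as a whole it has a reaction energy of -28.3 kcal/mol at B3LYP/def2-SVP//B3LYP-D3(BJ)/def2-SVP in the gas phase, in electronic energy, between the reactant and the product, each at its lowest located minimum. Going from B3LYP-D3(BJ)/def2-SVP to B3LYP/def2-SVP//B3LYP-D3(BJ)/def2-SVP, in electronic energy in the gas phase, raises the barrier, counted from the reactant at its lowest located minimum, by 2.0 kcal/mol.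

B: And PBE0-D3(BJ)/def2-SVP?

A: Here the saddle point comes out with a 1.9 kcal/mol barrier at PBE0-D3(BJ)/def2-SVP//B3LYP-D3(BJ)/def2-SVP in the gas phase, in electronic energy, above the reactant at its lowest located minimum. The two ends of the step are separated by a reaction energy of -29.1 kcal/mol at PBE0-D3(BJ)/def2-SVP//B3LYP-D3(BJ)/def2-SVP in the gas phase, in electronic energy, between the reactant and the product, each at its lowest located minimum. Going from B3LYP-D3(BJ)/def2-SVP to PBE0-D3(BJ)/def2-SVP//B3LYP-D3(BJ)/def2-SVP, in electronic energy in the gas phase, lowers the barrier, counted from the reactant at its lowest located minimum, by 1.5 kcal/mol.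

B: Now M06-2X/6-311+G(d,p), and M06-2X/def2-TZVP beside it. What comes out for the first of these two?

A: The single points yield a 5.1 kcal/mol barrier at M06-2X/6-311+G(d,p)//B3LYP-D3(BJ)/def2-SVP in the gas phase, in electronic energy, above the reactant at its lowest located minimum. Between the ends of the step lies a reaction energy of -31.9 kcal/mol at M06-2X/6-311+G(d,p)//B3LYP-D3(BJ)/def2-SVP in the gas phase, in electronic energy, between the reactant and the product, each at its lowest located minimum. Going from B3LYP-D3(BJ)/def2-SVP to M06-2X/6-311+G(d,p)//B3LYP-D3(BJ)/def2-SVP, in electronic energy in the gas phase, raises the barrier, counted from the reactant at its lowest located minimum, by 1.7 kcal/mol.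

B: And for the second?

A: Here the saddle point has a 5.8 kcal/mol barrier at M06-2X/def2-TZVP//B3LYP-D3(BJ)/def2-SVP in the gas phase, in electronic energy, above the reactant at its lowest located minimum. The step comes with a reaction energy of -31.5 kcal/mol at M06-2X/def2-TZVP//B3LYP-D3(BJ)/def2-SVP in the gas phase, in electronic energy, between the reactant and the product, each at its lowest located minimum. Going from B3LYP-D3(BJ)/def2-SVP to M06-2X/def2-TZVP//B3LYP-D3(BJ)/def2-SVP, in electronic energy in the gas phase, raises the barrier, counted from the reactant at its lowest located minimum, by 2.4 kcal/mol.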